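Let us start with what stands on the whiteboard. The open chain is `N/[CH:3]=[C:9](N)/[C:7](N)=[N:8]\O`. C3 carries one hydrogen and an amino group and is drawn with a double bond to C9. C9 bears an amino group of its own and is joined by a single bond to C7. C7 has a third amino group and a double bond to N8, and N8 carries the hydroxyl group. So we have four atoms in a row, C3, C9, C7, N8, with a double bond at each end of the row.

The product is `N[C@H:3]1[N:8](O)[C:7](N)=[C:9]1N`. Here the two ends of the row are joined: C3-N8 forms. C9-C3 drops to a single bond, C7-C9 rises to a double bond, and C7-N8 drops to a single bond. C3 becomes a stereocentre with four different neighbours, and N8 keeps its hydroxyl group. At the saddle point the reacting atoms form a ring of four atoms.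

Now we need energies, and we fix the convention once: barriers are counted from the minimum at the reactant end of the path; unless something else is named they are given in electronic energy, in the gas phase, at B3LYP-D3(BJ)/def2-SVP. That is also the level at which the saddle point and the two minima beside it were optimised; every other level is a single point on those structures.

What is open? How high is the climb to this ring closure? How far does the number move when we change the functional, or the basis set along with it? And where does the product end lie against the open chain?

For the climb, the calculation says that with the saddle point and the minima on both sides kept as optimised at B3LYP-D3(BJ)/def2-SVP, the barrier in electronic energy above the minimum at the reactant end of the path in the gas phase comes to 51.3 kcal/mol at B3LYP/def2-SVP, 52.5 kcal/mol at M06-2X/def2-TZVP, 50.7 kcal/mol at ωB97M-V/def2-TZVP and 51.2 kcal/mol at B3LYP-D3(BJ)/def2-SVP.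

Next the product end. At the geometry's own level the calculation gives a reaction energy of 27.0 kcal/mol in electronic energy between the minima at the two ends of the path at B3LYP-D3(BJ)/def2-SVP in the gas phase. Leaving out the dispersion term we find a reaction energy of 26.5 kcal/mol in electronic energy between the minima at the two ends of the path at B3LYP/def2-SVP//B3LYP-D3(BJ)/def2-SVP in the gas phase. The next functional gives a reaction energy of 23.5 kcal/mol in electronic energy between the minima at the two ends of the path at M06-2X/def2-TZVP//B3LYP-D3(BJ)/def2-SVP in the gas phase. The remaining one gives a reaction energy of 22.3 kcal/mol in electronic energy between the minima at the two ends of the path at ωB97M-V/def2-TZVP//B3LYP-D3(BJ)/def2-SVP in the gas phase.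

Now the shifts of the barrier, in the same order of levels. To begin, going from B3LYP-D3(BJ)/def2-SVP to B3LYP/def2-SVP//B3LYP-D3(BJ)/def2-SVP, in electronic energy in the gas phase, moves the barrier, counted from the minimum at the reactant end of the path, by 0.1 kcal/mol, which counts as about the same. Then, going from B3LYP-D3(BJ)/def2-SVP to M06-2X/def2-TZVP//B3LYP-D3(BJ)/def2-SVP, in electronic energy in the gas phase, raises the barrier, counted from the minimum at the reactant end of the path, by 1.3 kcal/mol. Finally, going from B3LYP-D3(BJ)/def2-SVP to ωB97M-V/def2-TZVP//B3LYP-D3(BJ)/def2-SVP, in electronic energy in the gas phase, moves the barrier, counted from the minimum at the reactant end of the path, by 0.5 kcal/mol, which counts as about the same.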